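The bonds come straight out of the drawing, `[CH3:3][OH:4].COC[C:6](c1ccccn1)=[O:2]>>[CH2:3]=[O:4].COC[C@H:6](c1ccccn1)[OH:2]`: H3-C6 and H4-O2 form, H3-C3 and O4-H4 break. That is my list. H3 moves from C3 over to C6, and H4 moves from O4 over to O2. C3-O4 rises to a double bond. C6-O2 drops to a single bond. C6 carries a six-membered ring with one nitrogen and a chain ending in a methoxy group. The alcohol `CO` ends as `C=O`, and the ketone `COCC(=O)c1ccccn1` ends as `COC[C@@H](O)c1ccccn1`. As drawn, from left to right, this step is an uncatalysed transfer of two hydrogens from an alcohol to a carbonyl group.

Now the open questions. How high is the saddle point between these two ends? Which number do I call its barrier? From which zero do I count it? Where does the step end?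

I fix the convention now: energies are given in electronic energy at ωB97M-V/def2-TZVP//B3LYP-D3(BJ)/def2-SVP in the gas phase, unless something else is named, and a barrier is counted from the separated molecules. The calculation places the saddle point at a 32.1 kcal/mol barrier in electronic energy above the separated molecules at ωB97M-V/def2-TZVP//B3LYP-D3(BJ)/def2-SVP in the gas phase. That is my base number. I go through the kinds of energy one at a time. Next I write down a 29.4 kcal/mol barrier in electronic energy with zero-point energy above the separated molecules at ωB97M-V/def2-TZVP//B3LYP-D3(BJ)/def2-SVP in the gas phase. Then the computed value is a 28.5 kcal/mol barrier in enthalpy above the separated molecules at ωB97M-V/def2-TZVP//B3LYP-D3(BJ)/def2-SVP in the gas phase. After that I note a 41.0 kcal/mol barrier in free energy (harmonic, 1 atm) above the separated molecules at ωB97M-V/def2-TZVP//B3LYP-D3(BJ)/def2-SVP in the gas phase. The low modes get their own treatment. That version comes out as a 41.7 kcal/mol barrier in free energy (low modes after Grimme, 1 atm) above the separated molecules at ωB97M-V/def2-TZVP//B3LYP-D3(BJ)/def2-SVP in the gas phase.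

One choice remains for the free energy. The standard state of a free energy for dissolved molecules is the reference concentration at which every species is taken to stand. On that footing I have a 39.1 kcal/mol barrier in free energy (harmonic, 1 M) above the separated molecules at ωB97M-V/def2-TZVP//B3LYP-D3(BJ)/def2-SVP in the gas phase. The Grimme treatment on the same footing stands at a 39.8 kcal/mol barrier in free energy (low modes after Grimme, 1 M) above the separated molecules at ωB97M-V/def2-TZVP//B3LYP-D3(BJ)/def2-SVP in the gas phase.

Now the zero. The two partners also form a complex, and I can start the count there. The same saddle point then stands at a 37.1 kcal/mol barrier in electronic energy above the complex of the two partners at ωB97M-V/def2-TZVP//B3LYP-D3(BJ)/def2-SVP in the gas phase. In free energy I write a 34.8 kcal/mol barrier in free energy (harmonic, 1 atm) above the complex of the two partners at ωB97M-V/def2-TZVP//B3LYP-D3(BJ)/def2-SVP in the gas phase. How far apart do the two zeros lie? Counted from the complex of the two partners the barrier in electronic energy at B3LYP-D3(BJ)/def2-SVP in the gas phase is 9.9 kcal/mol higher than counted from the separated molecules. Keep basis-set superposition in mind: with a double-zeta basis, partners that sit close use each other's basis functions, so the complex and the saddle point both come out a few kcal/mol too low relative to the separated molecules.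

Last, where the step leads. The step has a reaction energy of 6.6 kcal/mol in electronic energy between the minima at the two ends of the path at ωB97M-V/def2-TZVP//B3LYP-D3(BJ)/def2-SVP in the gas phase. The path also shows a reaction energy of 8.4 kcal/mol in electronic energy between the minima at the two ends of the path at B3LYP-D3(BJ)/def2-SVP in the gas phase.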